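Notes to self, starting with the groups at the reacting atoms as drawn in `CC(=O)[N-:4][N+:6](C)=[CH2:9].C[C:1](C)=[CH2:3]>>CC(=O)[N:4]1[N:6](C)[CH2:9][CH2:3][C:1]1(C)C`: an acetyl group sits on N4, a methyl group sits on N6, two methyl groups sit on C1, and C9 and C3 are methylene ends. The step drawn here, read from left to right, is a 1,3-dipolar cycloaddition of an azomethine imine to an alkene.

The azomethine imine `[CH2:9]=[N+:6](C)[N-:4]C(C)=O` is an open molecule built on the three-atom chain N4, N6, C9. N4 carries the negative formal charge and N6 the positive one, and a double bond joins N6 to C9. The alkene `[CH2:3]=[C:1](C)C` has its double bond between C1 and C3. The carbonyl carbon of the acetyl group is bonded directly to N4.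

Two bonds form, and each joins an atom of one molecule to an atom of the other. C9-C3 links the two methylene ends, and N4-C1 links the negatively charged nitrogen to the carbon with the two methyl groups. C9-N6 drops to a single bond, and C3-C1 drops to a single bond. The product `CC(=O)[N:4]1[N:6](C)[CH2:9][CH2:3][C:1]1(C)C` is one neutral molecule with a saturated five-membered ring, which runs N4, N6, C9, C3, C1 and closes back on N4. Neither nitrogen carries a formal charge there.

A reaction energy is the difference between the separate, relaxed molecules of the two sides; both levels are run on one set of geometries, from B3LYP-D3(BJ)/def2-SVP; electronic energies in the gas phase are used throughout. This step's reaction energy reads -46.0 kcal/mol at M06-2X/def2-TZVP and -48.4 kcal/mol at ωB97M-V/def2-TZVP; the shift is -2.4 kcal/mol. For this class (238 counted steps), the shift has its median at -2.9 kcal/mol; -3.4 kcal/mol to -2.3 kcal/mol holds eight of ten; among those counted, this step lies inside that span. On a further step of the class, its reaction energy at M06-2X/def2-TZVP less 2.9 kcal/mol stands for the one at ωB97M-V/def2-TZVP, give or take 0.6 kcal/mol, that span's farthest reach from its median; it is the shift's spread that the margin measures: how near either level comes to the true value is another matter. On this step: -46.0 kcal/mol less 2.9 kcal/mol gives -48.9 kcal/mol; at ωB97M-V/def2-TZVP the calculation gives -48.4 kcal/mol, 0.5 kcal/mol away, inside the margin.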